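`CN1[CH2:4][CH:1]=[C:9](O[Si](C)(C)C)[CH2:3]1`

Two ring carbons, C4 and C3, flank a nitrogen that carries a methyl group, and each of them bears two hydrogens. C4 is also bonded to C1, and C3 to C9; C1 and C9 share the ring's one double bond, and C9 carries the trimethylsiloxy group. The reaction as drawn is `CN1[CH2:4][CH:1]=[C:9](O[Si](C)(C)C)[CH2:3]1>>Cn1[cH:4][cH:1][c:9](O[Si](C)(C)C)[cH:3]1.[H][H]`. As drawn, from left to right, this step is a loss of dihydrogen from a five-membered ring (a 1,4-elimination across the ring). The bonds C4-H4 and C3-H3 break, H4-H3 forms, C4-C1 and C9-C3 rise to double bonds, and C1-C9 drops to a single bond, which leaves a pyrrole ring with the methyl and trimethylsiloxy groups in place.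

The forecaster reasoned that forming the pyrrole ring would help the step along. It thought that the neighbouring nitrogen and double bond would weaken the two breaking bonds. It argued that trading the C4-H4 and C3-H3 bonds for the one H4-H3 bond would still cost more than those gains repaid. The electronic reaction energy should therefore be positive, with the products above the reactant. For the climb the forecaster pictured both hydrogens moving toward a common point across the ring. The two hydrogens would sit farther apart than ideal, and the nitrogen between them could give the forming bond no direct help. The forecaster concluded that this arrangement would be costly to reach and would stand clearly above the reaction energy.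

How high does the saddle point lie? Unless something else is named, an energy here is an electronic energy at ωB97M-V/def2-TZVP on geometries from B3LYP-D3(BJ)/def2-SVP in the gas phase, and a barrier is counted from the reactant at its lowest located minimum. The calculation arrives at a 50.0 kcal/mol barrier in electronic energy above the reactant at its lowest located minimum at ωB97M-V/def2-TZVP//B3LYP-D3(BJ)/def2-SVP in the gas phase for this step. The blind forecast of 50.0 kcal/mol for the barrier in electronic energy above the reactant at its lowest located minimum at ωB97M-V/def2-TZVP//B3LYP-D3(BJ)/def2-SVP in the gas phase was exactly right, which counts as a hit.

The same structures can be scored again at other levels. Side by side, with the saddle point and the minima on both sides kept as optimised at B3LYP-D3(BJ)/def2-SVP, the barrier in electronic energy above the reactant at its lowest located minimum in the gas phase comes to 47.5 kcal/mol at B3LYP-D3(BJ)/def2-SVP, 51.4 kcal/mol at M06-2X/6-311+G(d,p), 51.0 kcal/mol at M06-2X/def2-TZVP, 51.8 kcal/mol at ωB97X-D/6-311+G(d,p) and 50.0 kcal/mol at ωB97M-V/def2-TZVP. The shift against the level of the geometries comes next, one comparison at a time. Going from B3LYP-D3(BJ)/def2-SVP to M06-2X/6-311+G(d,p)//B3LYP-D3(BJ)/def2-SVP, in electronic energy in the gas phase, raises the barrier, counted from the reactant at its lowest located minimum, by 3.9 kcal/mol. Going from B3LYP-D3(BJ)/def2-SVP to M06-2X/def2-TZVP//B3LYP-D3(BJ)/def2-SVP, in electronic energy in the gas phase, raises the barrier, counted from the reactant at its lowest located minimum, by 3.5 kcal/mol. Going from B3LYP-D3(BJ)/def2-SVP to ωB97X-D/6-311+G(d,p)//B3LYP-D3(BJ)/def2-SVP, in electronic energy in the gas phase, raises the barrier, counted from the reactant at its lowest located minimum, by 4.3 kcal/mol.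

The surroundings of the molecule come last, in two pairs of shifts. In the first pair, going from the gas phase to a conductor-like polarizable continuum model of acetonitrile at B3LYP-D3(BJ)/def2-SVP, in electronic energy, lowers the barrier, counted from the reactant at its lowest located minimum, by 1.4 kcal/mol, and going from the gas phase to the SMD (solvation model based on density) continuum model of acetonitrile at B3LYP-D3(BJ)/def2-SVP, in electronic energy, lowers the barrier, counted from the reactant at its lowest located minimum, by 1.2 kcal/mol. In the second pair, going from the gas phase to a conductor-like polarizable continuum model of toluene at B3LYP-D3(BJ)/def2-SVP, in electronic energy, moves the barrier, counted from the reactant at its lowest located minimum, by 0.8 kcal/mol, which counts as about the same, and going from the gas phase to the SMD (solvation model based on density) continuum model of toluene at B3LYP-D3(BJ)/def2-SVP, in electronic energy, moves the barrier, counted from the reactant at its lowest located minimum, by 0.4 kcal/mol, which counts as about the same.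

What remains is where the step leads. The opening figure here is a reaction energy of 7.7 kcal/mol in electronic energy between the minima at the two ends of the path at B3LYP-D3(BJ)/def2-SVP in the gas phase. Next comes a reaction energy of 9.6 kcal/mol in electronic energy between the minima at the two ends of the path at ωB97M-V/def2-TZVP//B3LYP-D3(BJ)/def2-SVP in the gas phase. Dihydrogen leaves the ring as a molecule of its own. For that case the calculation reaches a reaction energy of 11.2 kcal/mol in electronic energy between the separate, relaxed molecules of the two sides at ωB97M-V/def2-TZVP//B3LYP-D3(BJ)/def2-SVP in the gas phase. For the reaction energy, the blind forecast of 8.0 kcal/mol for the reaction energy in electronic energy between the separate, relaxed molecules of the two sides at ωB97M-V/def2-TZVP//B3LYP-D3(BJ)/def2-SVP in the gas phase was 3.2 kcal/mol too low.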